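How high is the barrier for opening this sulfur ring, and which of the numbers I keep seeing is the barrier?

Start with the drawing, before any number: `CCC(=O)[C:2]1=[CH:7][CH2:8][S:3][CH:5]=[CH:1]1>>CCC(=O)/[C:2]([CH:7]=[CH2:8])=[CH:1]/[CH:5]=[S:3]`. The ring of the reactant has six members, and sulfur is one of them. Now look at what sits on the atoms that react. A propanoyl group hangs on C2, which is double-bonded to C7 and singly bonded to C1. C8 is the saturated ring carbon, a methylene between C7 and S3. S3 is also joined to C5, and C5 is double-bonded to C1.

As drawn, from left to right, this step is a six-electron ring opening of a 2H-thiopyran, in which the bond from sulfur to the saturated ring carbon breaks, to an open-chain thiocarbonyl compound with a cis middle double bond.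

In the drawing, S3-C8 breaks. C8-C7, S3-C5 and C2-C1 each rise to a double bond, while C7-C2 and C1-C5 each drop to a single bond.

From the structures alone, one would expect the open form to lie clearly above the ring. The forecaster reasoned that opening the ring traded a strong carbon-sulfur single bond for a weak carbon-sulfur double bond. The forecaster expected some help from cross conjugation at C2 but not enough to offset the poor thiocarbonyl. The forecaster reasoned that partly forming that poor pi bond on the way up would push the barrier higher.

So how high is it? We need a convention before we can name a number. Unless something else is named, an energy here is an electronic energy at ωB97M-V/def2-TZVP on geometries from B3LYP-D3(BJ)/def2-SVP in the gas phase and a barrier is counted from the reactant at its lowest located minimum. On that footing the calculation gives a barrier of 33.4 kcal/mol in electronic energy above the reactant at its lowest located minimum at ωB97M-V/def2-TZVP//B3LYP-D3(BJ)/def2-SVP in the gas phase. As to the height of the climb, the blind forecast of 30.0 kcal/mol for the barrier in electronic energy above the reactant at its lowest located minimum at ωB97M-V/def2-TZVP//B3LYP-D3(BJ)/def2-SVP in the gas phase was 3.4 kcal/mol too low.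

Now keep the structures and change the kind of energy. Next on the ladder comes a barrier of 32.0 kcal/mol in electronic energy with zero-point energy above the reactant at its lowest located minimum at ωB97M-V/def2-TZVP//B3LYP-D3(BJ)/def2-SVP in the gas phase. The enthalpy of activation is the enthalpy difference between the saddle point and the reactant, which includes the zero-point energy and the thermal energy of the molecule. For this quantity we have a barrier of 32.0 kcal/mol in enthalpy above the reactant at its lowest located minimum at ωB97M-V/def2-TZVP//B3LYP-D3(BJ)/def2-SVP in the gas phase. Free energy offers a barrier of 31.9 kcal/mol in free energy (harmonic, 1 atm) above the reactant at its lowest located minimum at ωB97M-V/def2-TZVP//B3LYP-D3(BJ)/def2-SVP in the gas phase. The low-mode treatment yields a barrier of 31.9 kcal/mol in free energy (low modes after Grimme, 1 atm) above the reactant at its lowest located minimum at ωB97M-V/def2-TZVP//B3LYP-D3(BJ)/def2-SVP in the gas phase. Switching the standard state yields a barrier of 31.9 kcal/mol in free energy (harmonic, 1 M) above the reactant at its lowest located minimum at ωB97M-V/def2-TZVP//B3LYP-D3(BJ)/def2-SVP in the gas phase. Both treatments at once yield a barrier of 31.9 kcal/mol in free energy (low modes after Grimme, 1 M) above the reactant at its lowest located minimum at ωB97M-V/def2-TZVP//B3LYP-D3(BJ)/def2-SVP in the gas phase. Seen from the geometry's own level, at B3LYP-D3(BJ)/def2-SVP in the gas phase, free energy (low modes after Grimme, 1 M) in place of electronic energy lowers the barrier, counted from the reactant at its lowest located minimum, by 1.5 kcal/mol.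

Turn now to the method. Level after level on the same structures (the saddle point and the minima on both sides, from B3LYP-D3(BJ)/def2-SVP), the barrier in electronic energy above the reactant at its lowest located minimum in the gas phase reads 25.4 kcal/mol at B3LYP-D3(BJ)/def2-SVP, 26.1 kcal/mol at B3LYP-D3(BJ)/def2-TZVP, 32.4 kcal/mol at M06-2X/def2-TZVP, 29.9 kcal/mol at PBE0-D3(BJ)/def2-SVP and 33.4 kcal/mol at ωB97M-V/def2-TZVP. Set against the geometry's own level, going from B3LYP-D3(BJ)/def2-SVP to B3LYP-D3(BJ)/def2-TZVP//B3LYP-D3(BJ)/def2-SVP, in electronic energy in the gas phase, moves the barrier, counted from the reactant at its lowest located minimum, by 0.7 kcal/mol: the two values count as about the same. Next, going from B3LYP-D3(BJ)/def2-SVP to M06-2X/def2-TZVP//B3LYP-D3(BJ)/def2-SVP, in electronic energy in the gas phase, raises the barrier, counted from the reactant at its lowest located minimum, by 7.0 kcal/mol. In the same way, going from B3LYP-D3(BJ)/def2-SVP to PBE0-D3(BJ)/def2-SVP//B3LYP-D3(BJ)/def2-SVP, in electronic energy in the gas phase, raises the barrier, counted from the reactant at its lowest located minimum, by 4.5 kcal/mol.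

Solvent enters last. The barrier, counted from the reactant at its lowest located minimum, moves by 0.3 kcal/mol on the way from the gas phase into a conductor-like polarizable continuum model of toluene, at B3LYP-D3(BJ)/def2-SVP, in electronic energy: the two values count as about the same, and the barrier, counted from the reactant at its lowest located minimum, moves by 0.2 kcal/mol on the way from the gas phase into the SMD (solvation model based on density) continuum model of toluene, at B3LYP-D3(BJ)/def2-SVP, in electronic energy: the two values count as about the same. The second solvent is next: the barrier, counted from the reactant at its lowest located minimum, moves by 0.6 kcal/mol on the way from the gas phase into a conductor-like polarizable continuum model of acetonitrile, at B3LYP-D3(BJ)/def2-SVP, in electronic energy: the two values count as about the same, and the barrier, counted from the reactant at its lowest located minimum, moves by 0.6 kcal/mol on the way from the gas phase into the SMD (solvation model based on density) continuum model of acetonitrile, at B3LYP-D3(BJ)/def2-SVP, in electronic energy: the two values count as about the same.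

That leaves the place where the step leads. The opening has a reaction energy that comes to 28.8 kcal/mol in electronic energy between the minima at the two ends of the path at ωB97M-V/def2-TZVP//B3LYP-D3(BJ)/def2-SVP in the gas phase. The geometry's own level has a reaction energy that comes to 23.4 kcal/mol in electronic energy between the minima at the two ends of the path at B3LYP-D3(BJ)/def2-SVP in the gas phase. The calculation also offers a reaction energy that comes to 24.4 kcal/mol in electronic energy between the reactant and the product, each at its lowest located minimum at ωB97M-V/def2-TZVP//B3LYP-D3(BJ)/def2-SVP in the gas phase. The blind forecast of 13.0 kcal/mol for the reaction energy in electronic energy between the reactant and the product, each at its lowest located minimum at ωB97M-V/def2-TZVP//B3LYP-D3(BJ)/def2-SVP in the gas phase was 11.4 kcal/mol too low.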